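I look at the drawing first. The vinyl member reacts as `C=C/[CH:6]=[N+:8](/C)[CH2-:4].C[C:5]#[C:9]c1ccco1>>C=C[C@H:6]1[N:8](C)[CH2:4][C:5](C)=[C:9]1c1ccco1`. One partner is the ylide `C=C/[CH:6]=[N+:8](\[CH2-:4])C`, and the other is the alkyne `C[C:5]#[C:9]c1ccco1`. I read the ylide along its three central atoms: C6, N8, C4. N8 carries a methyl group. C4 is a bare methylene end. C6 carries one hydrogen and the vinyl group. The alkyne has a methyl group on C5 and a furyl ring on C9. Two bonds form, C6-C9 and C4-C5. The product `C=C[C@@H]1C(c2ccco2)=C(C)CN1C` holds a five-membered ring.

Now the second member, with the ylide `[CH2-:4]/[N+:8](C)=[CH:6]\[C:3](C)=O`. The alkyne stays. One group changes: the vinyl group on C6 becomes an acetyl group. That group sits directly on an atom that gets a new bond.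

From the structures the forecaster reasoned that an acetyl group would pull electron density out of the ylide. That should weaken the ylide's main orbital interaction with the alkyne. The forecaster argued that the acetyl group would also stabilise the ylide in its ground state, and that this stabilisation would be largely given up as C6 turned tetrahedral. A vinyl group should raise the ylide's filled orbital and keep it reactive. The forecaster expected the vinyl member to have the lower barrier, and it guessed a size for the gap.

Here the level is ωB97M-V/def2-TZVP//B3LYP-D3(BJ)/def2-SVP in the gas phase, energies are told in electronic energy and a barrier is measured from the separated molecules, save where something else is named. The blind forecast that the vinyl member would have the lower barrier holds: the barrier in electronic energy above the separated molecules at ωB97M-V/def2-TZVP//B3LYP-D3(BJ)/def2-SVP in the gas phase for the vinyl member, 1.0 kcal/mol, is lower than that for the acetyl member, 5.5 kcal/mol. On the size of the gap, the blind forecast of 2.0 kcal/mol for the gap by which the vinyl member would lie below the other, both barriers taken in electronic energy above the separated molecules at ωB97M-V/def2-TZVP//B3LYP-D3(BJ)/def2-SVP in the gas phase, came out 2.5 kcal/mol too small. In the calculation, the barrier in electronic energy above the separated molecules at ωB97M-V/def2-TZVP//B3LYP-D3(BJ)/def2-SVP in the gas phase of the vinyl member lies 4.5 kcal/mol below that of the acetyl member.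

Now I turn to the transition states. The acetyl group stands on C6. I take the two forming bonds one at a time. How long is C6-C9 in each member? C6-C9 at the transition state of the acetyl member, 2.63 Å, is shorter than that bond at the transition state of the vinyl member, 2.84 Å. How far has that bond come? By bond order is meant the Wiberg bond order in the IAO basis, at B3LYP-D3(BJ)/def2-SVP. The share of its change in bond order that C6-C9 has made at the transition state of the acetyl member, 16%, is larger than that at the transition state of the vinyl member, 10%.

Then C4-C5, at the methylene end of the ylide. I ask the same two things. C4-C5 at the transition state of the acetyl member, 2.24 Å, is shorter than that bond at the transition state of the vinyl member, 2.28 Å. The share of its change in bond order that C4-C5 has made at the transition state of the acetyl member, 30%, and that at the transition state of the vinyl member, 26%, are about the same.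

Next I stay inside each member and set its two bonds against each other. For the vinyl member, C6-C9 at the transition state of the vinyl member, 2.84 Å, is longer than C4-C5, 2.28 Å. At the transition state of the vinyl member, C6-C9 is less advanced than C4-C5. For the acetyl member, C4-C5 at the transition state of the acetyl member, 2.24 Å, is shorter than C6-C9, 2.63 Å.

Where on the path do these saddle points stand? The transition state is early in both members. Where does each step end? The reaction energy in electronic energy between the separate, relaxed molecules of the two sides at ωB97M-V/def2-TZVP//B3LYP-D3(BJ)/def2-SVP in the gas phase for the acetyl member, -72.6 kcal/mol, is higher than that for the vinyl member, -82.7 kcal/mol.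

And the C6-C9 distance at the transition state beside the barrier?

In this pair the lower barrier in electronic energy above the separated molecules at ωB97M-V/def2-TZVP//B3LYP-D3(BJ)/def2-SVP in the gas phase goes with the longer C6-C9 distance at the transition state.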